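The reacting atoms lie at the two ends of a short chain in `C[C:7](C[CH2:9]O)=[O:3]>>C[C:7]1([OH:3])C[CH:9]1O`: C7 is the carbonyl carbon of a ketone, double-bonded to O3 and bearing a methyl group, and C9 bears a hydroxyl group and two hydrogens, one of them H9. A class means here the same pattern of bonds that form, break or change their order, between the same elements; its members are steps of two public data sets, computed anew. The reactant `C[C:7](=[O:3])C[CH2:9]O` is a beta-hydroxy ketone, open-chained and uncharged, in which one methylene group links C7 to C9. C7 carries no hydrogen, and O3 has no bond to hydrogen in the reactant. Four bonds change in this step, among the named atoms C7, C9, O3 and H9. C9-H9 breaks, and H9 passes from carbon to oxygen, where O3-H9 forms. C9-C7 forms, joining the two ends of the chain across the methylene group. C7-O3 drops to a single bond in the same step. At the saddle point C9, C7, O3 and H9 form a ring of four atoms, and its four sides are the four bonds that change. The hydroxyl group on C9, the methyl group on C7 and the methylene group stand outside the list of changing bonds. Reactant and product `C[C:7]1([OH:3])C[CH:9]1O` are isomers: the carbon-oxygen double bond of the ketone has given way to a carbon-carbon bond that closes a three-membered carbon ring of C7, C9 and the methylene carbon. The product is a cyclopropane diol with its two hydroxyl groups on neighbouring ring carbons: C7 now bears the methyl group and a hydroxyl group made up of O3 and the former H9, and C9 bears its original hydroxyl group and one hydrogen. Geometries from B3LYP-D3(BJ)/def2-SVP; on them electronic energies in the gas phase, barriers from the minimum at the reactant end of the path. From M06-2X/def2-TZVP to ωB97M-V/def2-TZVP this step's barrier goes from 95.5 kcal/mol to 96.6 kcal/mol: by +1.1 kcal/mol. Over 95 steps of the class, computed alike, that change has a median of -0.4 kcal/mol; its middle eight tenths run from -1.8 kcal/mol to +0.6 kcal/mol: this step lies over the upper end of that span. The class's median move, -0.4 kcal/mol, is small: what counts on a next step of this class computed alike is the allowance: the barrier at M06-2X/def2-TZVP with the median added came within 1.4 kcal/mol of the barrier at ωB97M-V/def2-TZVP in eight of ten or more of these steps. On this step itself 95.5 kcal/mol with the median added gives 95.1 kcal/mol, 1.5 kcal/mol from the 96.6 kcal/mol at ωB97M-V/def2-TZVP: outside that allowance; with nothing added the two barriers lie 1.1 kcal/mol apart; this step is one of the 95 steps counted.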